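In `C[C@@:5]1(c2ccc(F)cc2)[CH2:2][CH:6]=[N:3]1>>C/[C:5](c1ccc(F)cc1)=[N:3]/[CH:6]=[CH2:2]`, C5 carries a methyl group and a para-fluorophenyl group in addition to its two ring bonds, one to C2 and one to N3. Its neighbour C2 is a methylene carbon with two hydrogens, C6 holds one hydrogen, and N3 carries no group. C5 is the stereocentre of the reactant, drawn as one enantiomer. The reactant is a cyclic imine, a four-membered ring of three carbons and one nitrogen. Its double bond joins C6 to N3. The reaction opens this ring: C2-C5 breaks, C2-C6 rises to a double bond, N3-C5 rises to a double bond, and C6-N3 drops to a single bond. The product is an open chain with two double bonds, linked through the single bond between N3 and C6. C2 is now the methylene end of a vinyl group on N3, and C5, no longer a stereocentre, is now the imine carbon.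

Of this reaction's class 46 reactions are computed by us and summarised on a card (the numbers of one class's reactions, counted together); each is, as drawn, a four-electron ring opening of a 1-azetine; they all start from a 1-azetine with a methoxy or phenyl group at position 2 and a group at position 4, or a 4-methyl-1-azetine with a second group at position 4; of each the card counts the path that forms the new carbon-nitrogen double bond in the (Z) form. Measured from the minimum at the reactant end of the path, every barrier here is an electronic energy at ωB97M-V/def2-TZVP//B3LYP-D3(BJ)/def2-SVP in the gas phase. The card's barriers have a median of 37.6 kcal/mol; eight of ten lie between 35.7 kcal/mol and 41.6 kcal/mol. For a member left out, the estimate by the others' median lies 1.8 kcal/mol from its calculated barrier on the mean; it comes within two kcal/mol for 65% of the members. The estimate for this reaction is 37.7 kcal/mol: the median of the members beside it. For this reaction the calculation gives a barrier of 37.6 kcal/mol. This barrier lies inside the span in which eight of ten of the card's barriers lie. The estimate is 0.1 kcal/mol too high; this miss is smaller than the card's mean error, 1.8 kcal/mol. At the saddle point, for C2-C5 eight of ten of the card's reactions have 2.15 Å to 2.19 Å, the card estimates 2.17 Å, and the calculation gives 2.18 Å.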